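Start with what you can read off the structures in the reaction as drawn: `O=c1o[cH:2][cH:7][cH:3][cH:6]1.Brc1ccc([CH:9]=[CH2:1])cc1>>O=C1O[C@H:2]2[CH:7]=[CH:3][C@@H:6]1[CH2:1][C@@H:9]2c1ccc(Br)cc1`. As drawn, from left to right, this step is a Diels-Alder reaction of a 2-pyrone with an alkene. What sits on the reacting atoms? In the pyrone, C2 is bonded to the ring oxygen and C6 to the ring's carbonyl carbon, and each of these two carbons carries one hydrogen. Between them lie C7 and C3, also with one hydrogen each. The pyrone is a six-membered ring of five carbons and one oxygen, and C2 and C6 are the two ring carbons joined to its ester group. And the alkene? C1 is a methylene end with two hydrogens. C9 carries one hydrogen and an aryl group, a benzene ring with bromine para to C9.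

Which bonds change? Two bonds form, both between the two molecules: C6-C1 and C2-C9. The methylene end bonds to the carbon beside the carbonyl carbon, and the aryl-bearing carbon bonds to the carbon beside the ring oxygen. C1-C9 drops to a single bond. In the pyrone, drawn with double bonds at C7-C2 and C6-C3, each of these two drops to a single bond, and C3-C7 rises to a double bond.

What is new in the product? It holds a new six-membered all-carbon ring. The ester group now forms a bridge across that ring, from C6 to C2. C2 bears the ring oxygen, C7, C9 and one hydrogen, and C6 bears the carbonyl carbon, C3, C1 and one hydrogen.

Electronic energies in the gas phase, barriers from the separated molecules; both levels on geometries from B3LYP-D3(BJ)/def2-SVP. At B3LYP-D3(BJ)/def2-SVP this step's barrier is 14.6 kcal/mol, at ωB97M-V/def2-TZVP 18.7 kcal/mol: a move by +4.1 kcal/mol. Eight of ten of the 36 steps of its class computed alike show a move between +3.9 kcal/mol and +6.6 kcal/mol, with a median of +4.8 kcal/mol: this step lies inside that span. Add the class's median to a barrier at B3LYP-D3(BJ)/def2-SVP: in eight of ten or more of these steps the sum lay within 1.8 kcal/mol of the barrier at ωB97M-V/def2-TZVP; on a next step of the class allow for as much. For this step too the sum came within the allowance: 19.4 kcal/mol, 0.7 kcal/mol from its barrier at ωB97M-V/def2-TZVP; taken as it is, the barrier at B3LYP-D3(BJ)/def2-SVP misses that at ωB97M-V/def2-TZVP by 4.1 kcal/mol; this step is itself among the 36 steps counted.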